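`C/[N+:2]([O-:5])=[CH:8]/c1ccc(Cl)cc1.COC[C:3]#[CH:6]`

What is the barrier of this step, when one and the same saddle point can be quoted as several numbers?

The ring in which the bonds change holds five atoms, C8, N2, O5, C3 and C6, in the reaction `C/[N+:2]([O-:5])=[CH:8]/c1ccc(Cl)cc1.COC[C:3]#[CH:6]>>COC[C:3]1=[CH:6][C@@H:8](c2ccc(Cl)cc2)[N:2](C)[O:5]1`. As drawn, from left to right, this step is a 1,3-dipolar cycloaddition of a nitrone to an alkyne. C8 carries the chlorophenyl group and N2 the methyl group, while C3 carries the methoxymethyl group and C6 a hydrogen. Two bonds form, C8-C6 and O5-C3, and they close the ring. C8-N2 drops to a single bond. C6-C3 drops to a double bond. How high does this saddle point stand, and what happens to that height as one kind of energy gives way to the next? Where does the step lead?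

Unless something else is named, an energy here is an electronic energy at ωB97M-V/def2-TZVP on geometries from B3LYP-D3(BJ)/def2-SVP in the gas phase and a barrier is counted from the separated molecules. On this footing, the step has a 13.3 kcal/mol barrier in electronic energy above the separated molecules at ωB97M-V/def2-TZVP//B3LYP-D3(BJ)/def2-SVP in the gas phase. The zero-point term comes next, and the step then has a 14.1 kcal/mol barrier in electronic energy with zero-point energy above the separated molecules at ωB97M-V/def2-TZVP//B3LYP-D3(BJ)/def2-SVP in the gas phase. Going from electronic energy to electronic energy with zero-point energy at B3LYP-D3(BJ)/def2-SVP in the gas phase moves the barrier, counted from the separated molecules, by 0.8 kcal/mol: the two values count as about the same. Enthalpy is the next kind of energy, where the climb comes out as a 13.7 kcal/mol barrier in enthalpy above the separated molecules at ωB97M-V/def2-TZVP//B3LYP-D3(BJ)/def2-SVP in the gas phase. Going from electronic energy to enthalpy at B3LYP-D3(BJ)/def2-SVP in the gas phase moves the barrier, counted from the separated molecules, by 0.4 kcal/mol: the two values count as about the same.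

The quantity that enters the rate constant of a step is the height of the saddle point with all thermal terms of the chosen temperature and pressure counted in. The first value of this kind is a 26.5 kcal/mol barrier in free energy (harmonic, 1 atm) above the separated molecules at ωB97M-V/def2-TZVP//B3LYP-D3(BJ)/def2-SVP in the gas phase. Going from electronic energy to free energy (harmonic, 1 atm) at B3LYP-D3(BJ)/def2-SVP in the gas phase raises the barrier, counted from the separated molecules, by 13.2 kcal/mol. The treatment of the low modes is the next choice, and with it the step has a 27.7 kcal/mol barrier in free energy (low modes after Grimme, 1 atm) above the separated molecules at ωB97M-V/def2-TZVP//B3LYP-D3(BJ)/def2-SVP in the gas phase. Going from electronic energy to free energy (low modes after Grimme, 1 atm) at B3LYP-D3(BJ)/def2-SVP in the gas phase raises the barrier, counted from the separated molecules, by 14.4 kcal/mol. The standard state is the last choice here. With the harmonic modes the step has a 24.6 kcal/mol barrier in free energy (harmonic, 1 M) above the separated molecules at ωB97M-V/def2-TZVP//B3LYP-D3(BJ)/def2-SVP in the gas phase. The same change of standard state, with the low modes after Grimme, brings a 25.8 kcal/mol barrier in free energy (low modes after Grimme, 1 M) above the separated molecules at ωB97M-V/def2-TZVP//B3LYP-D3(BJ)/def2-SVP in the gas phase.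

Last comes where the step leads, the product `COCC1=C[C@@H](c2ccc(Cl)cc2)N(C)O1`. The step has a reaction energy that comes to -42.8 kcal/mol in electronic energy between the minima at the two ends of the path at ωB97M-V/def2-TZVP//B3LYP-D3(BJ)/def2-SVP in the gas phase. The path also has a reaction energy that comes to -37.6 kcal/mol in electronic energy between the minima at the two ends of the path at B3LYP-D3(BJ)/def2-SVP in the gas phase.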